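Student: Several barriers get quoted for one transition state, so how high is the barrier of this step, and which number should I take?

Tutor: Let us go slowly and begin with the structures. Here is the step as drawn: `C=CC[N+:5](=[CH2:4])[O-:9].C1CC([CH:2]=[CH2:8])C1>>C=CC[N:5]1[CH2:4][CH2:8][C@H:2](C2CCC2)[O:9]1`. N5 carries an allyl group, the oxygen O9 and the methylene end C4. It bears the formal positive charge, and O9 bears the negative one. On the alkene, C2 carries the cyclobutyl ring and C8 is a methylene end. As drawn, from left to right, this step is a 1,3-dipolar cycloaddition of a nitrone to an alkene. C4-C8 forms, O9-C2 forms, C4-N5 drops to a single bond and C8-C2 drops to a single bond. The product holds a five-membered ring made of N5, C4, C8, C2 and O9.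

The forecaster reasoned that both new bonds would form at once. It thought that neither partner would give a strong electronic push, and it guessed its barrier from that. The forecaster reasoned that two pi bonds would be traded for two sigma bonds, so it expected the step to release energy.

Now to the number you asked about. The setting, unless another is named: electronic energy, ωB97M-V/def2-TZVP//B3LYP-D3(BJ)/def2-SVP, the gas phase, with a barrier measured from the separated molecules. This step's numbers are for its endo transition state, which lies above the exo one. The calculation gives an 11.5 kcal/mol barrier in electronic energy above the separated molecules at ωB97M-V/def2-TZVP//B3LYP-D3(BJ)/def2-SVP in the gas phase. On the barrier itself, the blind forecast of 18.0 kcal/mol for the barrier in electronic energy above the separated molecules at ωB97M-V/def2-TZVP//B3LYP-D3(BJ)/def2-SVP in the gas phase proved 6.5 kcal/mol too high.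

That is the starting value, and we can now walk through the kinds of energy one at a time. Zero-point energy is the first thing to bring in, and it leaves a 12.9 kcal/mol barrier in electronic energy with zero-point energy above the separated molecules at ωB97M-V/def2-TZVP//B3LYP-D3(BJ)/def2-SVP in the gas phase. The quantity to bring in next is the heat taken up at constant pressure on the way to the saddle point, with vibrations and thermal motion counted in. For that quantity the calculation arrives at a 12.3 kcal/mol barrier in enthalpy above the separated molecules at ωB97M-V/def2-TZVP//B3LYP-D3(BJ)/def2-SVP in the gas phase. Free energy comes next, with a 25.8 kcal/mol barrier in free energy (harmonic, 1 atm) above the separated molecules at ωB97M-V/def2-TZVP//B3LYP-D3(BJ)/def2-SVP in the gas phase. The treatment of the low modes is the next choice, and it brings a 26.5 kcal/mol barrier in free energy (low modes after Grimme, 1 atm) above the separated molecules at ωB97M-V/def2-TZVP//B3LYP-D3(BJ)/def2-SVP in the gas phase. The standard state is the last choice, and the harmonic route then has a 23.9 kcal/mol barrier in free energy (harmonic, 1 M) above the separated molecules at ωB97M-V/def2-TZVP//B3LYP-D3(BJ)/def2-SVP in the gas phase. The other route ends at a 24.6 kcal/mol barrier in free energy (low modes after Grimme, 1 M) above the separated molecules at ωB97M-V/def2-TZVP//B3LYP-D3(BJ)/def2-SVP in the gas phase.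

Each of these is a correct value for one and the same saddle point, so the answer to your question always needs its kind of energy named beside it.

Now to where the step leads. The step ends with a reaction energy that comes to -37.4 kcal/mol in electronic energy between the separate, relaxed molecules of the two sides at ωB97M-V/def2-TZVP//B3LYP-D3(BJ)/def2-SVP in the gas phase. The blind forecast of -27.0 kcal/mol for the reaction energy in electronic energy between the separate, relaxed molecules of the two sides at ωB97M-V/def2-TZVP//B3LYP-D3(BJ)/def2-SVP in the gas phase proved 10.4 kcal/mol too high. Its path shows a reaction energy that comes to -31.6 kcal/mol in electronic energy between the minima at the two ends of the path at ωB97M-V/def2-TZVP//B3LYP-D3(BJ)/def2-SVP in the gas phase. The geometry level has a reaction energy that comes to -25.9 kcal/mol in electronic energy between the minima at the two ends of the path at B3LYP-D3(BJ)/def2-SVP in the gas phase.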